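In `O=[C:6]1[C@@H:1]2C[C@@H](c3c(F)c(F)c(F)c(F)c3F)[C@@H:2]([CH:7]=[CH:5]2)[O:3]1>>O=[C:6]=[O:3].Fc1c(F)c(F)c([C@@H]2C[CH:1]=[CH:5][CH:7]=[CH:2]2)c(F)c1F`, the bonds that have to break are C1-C6 and C2-O3, and no bond has to be made between atoms that stand apart on the reactant side. The step drawn here, read from left to right, is a retro-Diels-Alder loss of carbon dioxide from the bicyclic adduct of a 2-pyrone and an alkene. The reactant side holds one molecule, `O=[C:6]1[C@@H:1]2C[C@@H](c3c(F)c(F)c(F)c(F)c3F)[C@@H:2]([CH:7]=[CH:5]2)[O:3]1`, a bicyclic lactone with C1 and C2 as its bridgeheads, each carrying one hydrogen. Three bridges of two atoms each join these bridgeheads. The lactone bridge runs through C6, which is bonded to C1 and carries the carbonyl oxygen, and O3, which is bonded to C2. A second bridge is made of C5 and C7, doubly bonded to each other, with C5 attached to C1 and C7 attached to C2. The remaining bridge is a methylene carbon attached to C1 and a carbon attached to C2 that carries one hydrogen and the pentafluorophenyl group. The product side holds two molecules. One is carbon dioxide, `O=[C:6]=[O:3]`, built from C6, O3 and the carbonyl oxygen. The other is a cyclohexadiene, `Fc1c(F)c(F)c([C@H]2C=CC=CC2)c(F)c1F`, whose six-membered carbon ring has two saturated carbons side by side, the methylene carbon and the carbon with the pentafluorophenyl group. Its labelled form is `Fc1c(F)c(F)c([C@@H]2C[CH:1]=[CH:5][CH:7]=[CH:2]2)c(F)c1F`. In this ring, C1-C5 rises to a double bond, C7-C2 rises to a double bond, and C5-C7 drops to a single bond. In the carbon dioxide, O3-C6 rises to a double bond. Each reaction energy is taken between the separate, relaxed molecules of the two sides; both levels are run on one set of geometries, from B3LYP-D3(BJ)/def2-SVP; electronic energies in the gas phase are used throughout. This step's reaction energy reads -4.4 kcal/mol at B3LYP-D3(BJ)/def2-SVP and -3.7 kcal/mol at ωB97M-V/def2-TZVP; that is a shift of +0.7 kcal/mol. For this class (384 counted steps), shifts run from +0.7 kcal/mol to +2.7 kcal/mol in eight cases of ten, with a median of +1.5 kcal/mol; this step is among those counted and lies at the lower end of that span. For a further step in this class, its reaction energy at B3LYP-D3(BJ)/def2-SVP plus 1.5 kcal/mol stands for the one at ωB97M-V/def2-TZVP, with a margin of 1.2 kcal/mol, that span's farthest reach from its median; such a margin covers the move from one level to the other and says nothing of the error left at the second. Applied to this step, the rule turns -4.4 kcal/mol into -2.9 kcal/mol (plus 1.5 kcal/mol); the calculation at ωB97M-V/def2-TZVP has -3.7 kcal/mol, 0.8 kcal/mol away, inside the margin.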